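A: Take the step as drawn: `CO[C:4]1=[C:5](C)[C@H:8]2[CH:1]=[C:2](C(F)(F)F)[C@@H:3]1[C:6](=O)[O:10]2>>O=[C:6]=[O:10].CO[c:4]1[cH:3][c:2](C(F)(F)F)[cH:1][cH:8][c:5]1C`.

B: What did the forecaster think first on seeing those structures?

A: The forecaster thought first of a bridge falling away from a six-membered ring, with carbon dioxide leaving and a benzene ring left behind. The step drawn here, read from left to right, is a retro-Diels-Alder loss of carbon dioxide from the bicyclic adduct of a 2-pyrone and an alkyne.

B: What is bonded to what on the left?

A: The carbocycle runs C3, C4, C5, C8, C1, C2. C4 and C5 share one ring double bond, and C1 and C2 share the other. C6 and O10 form the bridge from C3 to C8, and C6 carries the carbonyl oxygen. The methoxy group stands on C4, the methyl group on C5, the trifluoromethyl group on C2. Two bonds break, C3-C6 and C8-O10.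

B: And the timing that the forecaster pictured?

A: The forecaster reasoned that losing so stable a small molecule and gaining a benzene ring should make the step strongly exothermic. The forecaster concluded that the transition state should come early, with neither bond near cleavage.

B: Were the two bonds treated alike?

A: The forecaster judged them unequal. The forecaster reasoned that breaking C3-C6 would leave electron density building at C3. Negative character there was thought to be well accommodated next to C2, with its trifluoromethyl group. The methoxy group on C4 was thought to push density toward C3 and C5. The forecaster inferred that C8 would stay relatively electron rich, and mistakenly took this to mean that C8-O10 would be reluctant to stretch, though electron donation toward a carbon normally helps a carboxylate leave it. So, on the forecaster's reasoning, C3-C6 should be the longer bond at the transition state, and C8-O10 should be the shorter.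

B: And the height of the barrier?

A: The forecaster argued that bicyclic lactones of this kind should lose carbon dioxide thermally at moderate temperatures. The forecaster reasoned that the trifluoromethyl alkene and the methoxy group would polarize the transition state and trim the barrier slightly.

B: Then geometry comes first. What happens to C3-C6?

A: In the calculation, this bond runs from C3-C6 measuring 1.55 Å at the reactant end of the path to C3-C6 measuring 1.69 Å at the transition state. The forecast of 2.25 Å for C3-C6 is 0.56 Å longer than the calculated value.

B: And C8-O10?

A: The optimised path takes it from C8-O10 measuring 1.47 Å at the reactant end of the path to C8-O10 measuring 1.93 Å at the transition state. On this distance, the forecast of 2.02 Å for C8-O10 is 0.09 Å longer than the calculated value and counts as a hit. The forecast that C3-C6 would be the longer of the two bonds at the transition state does not hold.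

B: Which measure of bonding comes next?

A: By bond order is meant the Wiberg bond order in the IAO basis, by charge the IAO charge, at B3LYP-D3(BJ)/def2-SVP. The bond order of C3-C6 at the transition state, 0.72, is larger than that of C8-O10, 0.45. C3-C6 has covered 21% of the way to its product bond order at the transition state, and C8-O10 has covered 49% of the way to its product bond order. The two breaking bonds have made 35% of their change in bond order on average. The blind forecast that the transition state would be early holds: this is an early transition state.

B: Which of the two bonds moves ahead?

A: At the transition state, C3-C6 is less advanced than C8-O10, and along the path C8-O10 changes before C3-C6. The path runs in one stage, with a synchronicity of 0.59 at the transition state.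

B: What does the rest of the frame look like at that point?

A: The ring carries a C2-C1 bond order of 1.73 at the transition state and a C4-C5 bond order of 1.51. Beside these stand a C1-C8 bond order of 1.11 and a C8-C5 bond order of 1.21. The leaving unit shows an O10-C6 bond order of 1.37.

B: And the charges on that unit?

A: The oxygen has -0.33 e on O10 at the reactant end of the path, then -0.41 e on O10 at the transition state. The carbon beside it has 0.52 e on C6 at the reactant end of the path, then 0.52 e on C6 at the transition state.

B: That leaves the energies. What does the whole step come to?

A: The level is ωB97M-V/def2-TZVP//B3LYP-D3(BJ)/def2-SVP in the gas phase and the energies are given in electronic energy, unless something else is named; a barrier is counted from the reactant at its lowest located minimum. The step comes with a reaction energy of -46.3 kcal/mol in electronic energy between the separate, relaxed molecules of the two sides at ωB97M-V/def2-TZVP//B3LYP-D3(BJ)/def2-SVP in the gas phase.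

B: How high is the climb?

A: The calculation gives a barrier of 16.4 kcal/mol in electronic energy above the reactant at its lowest located minimum at ωB97M-V/def2-TZVP//B3LYP-D3(BJ)/def2-SVP in the gas phase. The blind forecast of 27.0 kcal/mol for the barrier in electronic energy above the reactant at its lowest located minimum at ωB97M-V/def2-TZVP//B3LYP-D3(BJ)/def2-SVP in the gas phase lies 10.6 kcal/mol over the calculated value.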